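Which bonds have to be made and broken in `C[S@:6](=[O:5])[C@:9]1(c2cccnc2)CCC[CH2:4]1>>C[S:6][OH:5].c1cncc([C:9]2=[CH:4]CCC2)c1`? You have to make H4-O5, and you have to break H4-C4 and C9-S6. The step drawn here, read from left to right, is a sulfoxide syn elimination. What do you have on the left? You have one molecule, a sulfoxide, built on a saturated five-membered carbon ring. Its sulfur, S6, carries a methyl group, the oxygen O5 through a double bond, and the ring carbon C9. What else sits on C9? A pyridine ring sits there, joined through the carbon two atoms away from the pyridine nitrogen. C9 has two neighbours in its ring, and one of them is C4, a methylene carbon with H4 as one of its two hydrogens. S6 is drawn as a stereocentre; C9 has a stereo mark only because the label on C4 sets its two otherwise identical ring arms apart. And on the right? You now have two molecules. One is methanesulfenic acid, `C[S:6][OH:5]`: H4 passes from C4 to O5, and O5 is joined to S6 by a single bond. The other is the cyclopentene `[CH:4]1=[C:9](c2cccnc2)CCC1`: C4-C9 rises to a double bond, C9 still bears the pyridine ring, and C4 bears one hydrogen. Both levels are run on one set of geometries, from B3LYP-D3(BJ)/def2-SVP; the energies are electronic, in the gas phase; reaction energies are differences between the separate, relaxed molecules of the two sides. For this step the calculation gives a reaction energy of 13.0 kcal/mol at M06-2X/def2-TZVP and of 15.5 kcal/mol at ωB97M-V/def2-TZVP: a shift of +2.5 kcal/mol. Within the class, over 87 counted steps, shifts run from +1.5 kcal/mol to +2.3 kcal/mol in eight cases of ten, with a median of +1.9 kcal/mol; this step is among those counted and lies over that span. For a further step of this class, add 1.9 kcal/mol to the value at M06-2X/def2-TZVP, and the result estimates its reaction energy at ωB97M-V/def2-TZVP; the margin is 0.4 kcal/mol, as far as that span reaches from the median; such a margin covers the move from one level to the other and says nothing of the error left at the second. For this step the rule yields 13.0 kcal/mol plus 1.9 kcal/mol, that is 14.9 kcal/mol, against 15.5 kcal/mol at ωB97M-V/def2-TZVP, 0.6 kcal/mol away, outside the margin.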